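The ethyl member: `CC[N:8]=[N+:1]=[N-:3].c1cncc(C[C:7]#[CH:6])c1>>CC[n:8]1[n:1][n:3][cH:6][c:7]1Cc1cccnc1`

The vinyl member: `C=C[N:8]=[N+:1]=[N-:3].c1cncc(C[C:7]#[CH:6])c1>>C=C[n:8]1[n:1][n:3][cH:6][c:7]1Cc1cccnc1`

The pair shown is made of two reactions of a single class: from left to right as drawn, a 1,3-dipolar cycloaddition of an azide to an alkyne each time.

Same in both: the alkyne on the left-hand side. Its triple bond joins C7 and C6; C6 carries a hydrogen, and C7 carries a methylene group tied to a pyridine ring. Also on the left in both: an azide chain of three nitrogens, N8, N1 and N3, with N1 in the middle and N3 at the open end. The right-hand side of each reaction is a single molecule with a new five-membered ring of three nitrogens and two carbons. Order round the ring: N8, N1, N3, C6, C7. Two bonds are new there: N8-C7 forms and N3-C6 forms. Gone are the triple bond between C7 and C6 and the drawn double bonds along the azide chain; those atoms stay neighbours, now inside the ring. The one group that changes is the one on N8: two saturated carbons in the ethyl member, a carbon-carbon double bond starting at the attached carbon in the vinyl member. On the left this group sits on the substituted end of the azide chain, directly on an atom whose bonds change. On the right it sits on the same atom, now a ring nitrogen bonded to C7.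

The structures of reactants and products were optimised once, in the gas phase, and both media use them; a difference of 1.0 kcal/mol or less is too close to call; above that, the lower reaction energy is the more negative or less positive one; right-hand side less left-hand side, taken between the separate, relaxed molecules of the two sides: that is either member's reaction energy; neither the kind of energy nor the level changes: each number is an electronic reaction energy at B3LYP-D3(BJ)/def2-SVP.

In the gas phase the ethyl member shows a reaction energy of -78.2 kcal/mol, the vinyl member one of -72.7 kcal/mol, so that the ethyl member lies 5.5 kcal/mol lower.

In a conductor-like polarizable continuum model of toluene, -78.9 kcal/mol is computed as the reaction energy of the ethyl member, -73.7 kcal/mol as that of the vinyl member; the difference comes to 5.2 kcal/mol, and the lower value belongs to the ethyl member.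

The difference, the vinyl member's reaction energy less the ethyl member's, is itself a reaction energy: that of a formal exchange, the vinyl member's reaction run forwards and the ethyl member's run backwards.

The ethyl member's reaction energy shifts by -0.7 kcal/mol between the gas phase and the conductor-like model of toluene; the vinyl member's shifts by -1.0 kcal/mol; the difference was +5.5 kcal/mol and becomes +5.2 kcal/mol: a change of 0.3 kcal/mol.

From 327 reactions of this class 420 pairs were formed and counted: the median shift of a reaction energy is 0.6 kcal/mol in size, the median change of a difference 0.2 kcal/mol; eight in ten differences change by 0.6 kcal/mol or less; ranking is possible in the gas phase for 264 pairs: in the conductor-like model of toluene the ranking comes out the same in 237, opposite in none, too close to call in 27; that count includes this pair.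

Given a further pair from this class, estimate the difference in the conductor-like model of toluene by the one in the gas phase; eight times out of ten the two lie within 0.6 kcal/mol; the lower member stays the lower in 237 of 264 pairs that can be ranked; for a single reaction energy the median shift is 0.6 kcal/mol, two times the difference's 0.2 kcal/mol or more; whether the continuum model is right in itself, these counts do not say.

The rule, applied to this pair, misses by 0.3 kcal/mol, within the 0.6 kcal/mol allowed; the ranking is the same both times: the ethyl member lies lower in the gas phase and in the conductor-like model of toluene.

How often such an estimate holds was counted on some computed cases of the class; for further cases it may hold less often.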